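`COc1ccc([C@H:5]([C:8]#[CH:2])[O:9][S:3]C)cc1`

Notes to self on this one. C5 carries a para-methoxyphenyl ring, one hydrogen, the alkyne carbon C8 and the oxygen O9. O9 is bonded to S3, and S3 bears a methyl group. C2 is the terminal alkyne carbon with its one hydrogen, joined to C8 by the triple bond. The step as drawn: `COc1ccc([C@H:5]([C:8]#[CH:2])[O:9][S:3]C)cc1>>COc1ccc([CH:5]=[C:8]=[CH:2][S@@:3](C)=[O:9])cc1`. As drawn, from left to right, this step is a [2,3]-sigmatropic rearrangement of a propargylic sulfenate to an allenyl sulfoxide.

Reading the two sides, C5-O9 breaks and C2-S3 forms. C2-C8 drops to a double bond, while C8-C5 and O9-S3 each rise to a double bond. At the transition state the reacting atoms form a ring of five atoms.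

The forecaster reasoned that the para-methoxyphenyl ring on C5 would spread out the positive character developing there as the carbon-oxygen bond stretched. It argued that sulfenate esters like this one should be fragile and that the small methyl group and the open terminal carbon should leave the way clear for sulfur. The forecaster concluded that the barrier should be low. The forecaster argued that a strong polar sulfur-oxygen double bond and a new carbon-sulfur bond should outweigh the sulfur-oxygen and carbon-oxygen single bonds given up. It reasoned that the allene would cost some stability and that sulfoxide formation should still make the step clearly downhill.

Now the energies: here the level is ωB97M-V/def2-TZVP//B3LYP-D3(BJ)/def2-SVP in the gas phase, energies are told in electronic energy and a barrier is measured from the reactant at its lowest located minimum, save where something else is named. For the climb itself the calculation has a barrier of 23.0 kcal/mol in electronic energy above the reactant at its lowest located minimum at ωB97M-V/def2-TZVP//B3LYP-D3(BJ)/def2-SVP in the gas phase. The blind forecast of 13.0 kcal/mol for the barrier in electronic energy above the reactant at its lowest located minimum at ωB97M-V/def2-TZVP//B3LYP-D3(BJ)/def2-SVP in the gas phase proved 10.0 kcal/mol too low.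

The path's own end is a second starting point, and from there the calculation has a barrier of 21.8 kcal/mol in electronic energy above the minimum at the reactant end of the path at ωB97M-V/def2-TZVP//B3LYP-D3(BJ)/def2-SVP in the gas phase.

Now hold the geometries and swap the method: keeping the structures of the saddle point and of the minima on both sides as B3LYP-D3(BJ)/def2-SVP gave them, the barrier in electronic energy above the reactant at its lowest located minimum in the gas phase is 18.1 kcal/mol at B3LYP-D3(BJ)/def2-SVP, 16.9 kcal/mol at B3LYP/6-31G(d), 13.1 kcal/mol at B3LYP-D3(BJ)/def2-TZVP, 27.0 kcal/mol at M06-2X/6-311+G(d,p) and 23.0 kcal/mol at ωB97M-V/def2-TZVP. Taking the swaps in turn, in electronic energy in the gas phase, the change from B3LYP-D3(BJ)/def2-SVP to B3LYP/6-31G(d)//B3LYP-D3(BJ)/def2-SVP lowers the barrier, counted from the reactant at its lowest located minimum, by 1.2 kcal/mol. Next, in electronic energy in the gas phase, the change from B3LYP-D3(BJ)/def2-SVP to B3LYP-D3(BJ)/def2-TZVP//B3LYP-D3(BJ)/def2-SVP lowers the barrier, counted from the reactant at its lowest located minimum, by 5.0 kcal/mol. Then the third swap: in electronic energy in the gas phase, the change from B3LYP-D3(BJ)/def2-SVP to M06-2X/6-311+G(d,p)//B3LYP-D3(BJ)/def2-SVP raises the barrier, counted from the reactant at its lowest located minimum, by 8.9 kcal/mol.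

Last, on the first solvent, at B3LYP-D3(BJ)/def2-SVP, in electronic energy, a conductor-like polarizable continuum model of acetonitrile in place of the gas phase moves the barrier, counted from the reactant at its lowest located minimum, by 0.3 kcal/mol: the two values count as about the same; at B3LYP-D3(BJ)/def2-SVP, in electronic energy, the SMD (solvation model based on density) continuum model of acetonitrile in place of the gas phase moves the barrier, counted from the reactant at its lowest located minimum, by 0.5 kcal/mol: the two values count as about the same. Then the second solvent: at B3LYP-D3(BJ)/def2-SVP, in electronic energy, a conductor-like polarizable continuum model of toluene in place of the gas phase moves the barrier, counted from the reactant at its lowest located minimum, by 0.1 kcal/mol: the two values count as about the same; at B3LYP-D3(BJ)/def2-SVP, in electronic energy, the SMD (solvation model based on density) continuum model of toluene in place of the gas phase moves the barrier, counted from the reactant at its lowest located minimum, by 0.5 kcal/mol: the two values count as about the same.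

On to where the step leads. The step carries a reaction energy that comes to -6.3 kcal/mol in electronic energy between the minima at the two ends of the path at ωB97M-V/def2-TZVP//B3LYP-D3(BJ)/def2-SVP in the gas phase. It also carries a reaction energy that comes to 1.3 kcal/mol in electronic energy between the minima at the two ends of the path at B3LYP-D3(BJ)/def2-SVP in the gas phase. It shows a reaction energy that comes to -5.4 kcal/mol in electronic energy between the reactant and the product, each at its lowest located minimum at ωB97M-V/def2-TZVP//B3LYP-D3(BJ)/def2-SVP in the gas phase. The blind forecast of -15.0 kcal/mol for the reaction energy in electronic energy between the reactant and the product, each at its lowest located minimum at ωB97M-V/def2-TZVP//B3LYP-D3(BJ)/def2-SVP in the gas phase proved 9.6 kcal/mol too low.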